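What sits on the reacting atoms, as drawn: `COC(=O)[C:8]1=[CH:9][C@@H:5]2[C:3](=O)[O:6][C@H:10]1[C:1](c1ncco1)=[CH:4]2>>COC(=O)[c:8]1[cH:9][cH:5][cH:4][c:1](-c2ncco2)[cH:10]1.O=[C:3]=[O:6]`. C8 carries the methyl ester, and C1 carries an oxazole ring, joined through the ring carbon that stands between its nitrogen and its oxygen. The step drawn here, read from left to right, is a retro-Diels-Alder loss of carbon dioxide from the bicyclic adduct of a 2-pyrone and an alkyne.

Now the account, atom by atom, for my own later use. The reactant is bicyclic, with C5 and C10 as bridgeheads, each bearing one hydrogen. Three two-atom bridges link them: C9 and C8, C4 and C1, and the lactone bridge of C3 and O6. C3 is the lactone carbonyl carbon, and O6 is the ring oxygen, bonded to C10. Check the neighbours of the bridgeheads. C10 is bonded to C8 and C1, the two ring carbons with substituents, so the ester and the oxazole both sit one atom away from the carbon that holds O6. C5 is bonded to C9 and C4, and each of those bears one hydrogen and no other group. C5 holds C3 directly.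

Two bonds break as drawn, C5-C3 and C10-O6, and the whole lactone bridge leaves as carbon dioxide. Inside that fragment, O6-C3 rises to a double bond, and the carbonyl oxygen stays on C3. Nothing on the drawing joins two atoms that start apart.

The six carbons C5, C9, C8, C10, C1 and C4 form a six-membered ring in the reactant, and the same six make the benzene ring of the product. C5-C9, C5-C4, C8-C10 and C10-C1 start as single bonds and gain double-bond character. C9-C8 and C4-C1 start as double bonds and end as bonds of the benzene ring. The ester stays on C8 and the oxazole stays on C1, so in the product the two groups are meta to each other, with C10 and its hydrogen between them.

How far a bond has come means the share that it has made of its change in Wiberg bond order between the path's two ends; energies are electronic, at B3LYP-D3(BJ)/def2-SVP, in the gas phase, counted from the minimum at the reactant end of the path. 14.6 kcal/mol up to the saddle point, -52.5 kcal/mol from end to end of the path. The saddle point in numbers: C5-C3 1.80 Å (bond order 0.60) and C10-O6 1.88 Å (bond order 0.48). 40%: so far, on the mean, the two breaking bonds have come at the saddle point; over 372 steps of the class, computed alike, the median is 39%, and the middle eight tenths run from 36% to 41%: this step lies at the upper edge of that span, within a point of its end. Halved at the median of their reaction energies, -53.4 kcal/mol, these steps show a median of 39% at the saddle points of the more downhill half and of 39% in the other half: within a point of each other: in this class the two halves do not part; this step is of the less downhill half. Three classes, computed alike and ordered by their median reaction energies, each with that median and, behind it, the median of how far the bonds have come at its saddle points: this step's class, 372 steps: -53.4 kcal/mol, 39%; a loss of carbon dioxide from a beta-lactone ([2+2] cycloreversion to an alkene), 170 steps: -14.9 kcal/mol, 59%; a Diels-Alder reaction of an azine with an alkene, 422 steps: -5.7 kcal/mol, 42%. Of every 100 steps of this step's class 0 have the bond in C5-C3's place further along at the saddle point, 83 the one in C10-O6's place, and in 17 the two are level or no call can be made; for this step no call can be made. Within 3 points of the median of this step's class: there lie eight of ten or more of its steps, and so much a next step of the class has to allow for. At the more reliable ωB97M-V/def2-TZVP the median reaction energy for the Diels-Alder reaction of an azine with an alkene would be about -12 kcal/mol in place of -5.7 kcal/mol.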